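What exactly is on the page before any energy is asked for? The step as drawn is `C[Si](C)(C)C[C:5]1=[C:8](C#N)[C@@H:7]2O[C@H:4]1[CH:3]=[CH:2]2>>C[Si](C)(C)C[C:5]#[C:8]C#N.o1[cH:7][cH:2][cH:3][cH:4]1`. In the reactant, C5 and C8 are joined by a double bond. C5 carries a trimethylsilylmethyl group and C8 carries a cyano group. C4 is the bridgehead next to C5, C7 is the bridgehead next to C8, and one oxygen atom bridges C4 and C7. Between them, on the other side, C2 and C3 hold the second double bond of the bicycle.

Which bonds have to go? Two bonds break, C7-C8 and C4-C5. C5-C8 ends as a triple bond in the product that keeps the silyl and cyano groups. In the furan, C7-C2 and C3-C4 each rise to a double bond, and C2-C3 drops to a single bond. As drawn, from left to right, this step is a retro-Diels-Alder loss of an alkyne from a 7-oxanorbornadiene to a furan.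

The drawing stops there, and it leaves two questions open. How high is the saddle point on the way to these two molecules, and what separates the two sides in energy? A sceptic adds a third: how far does each answer depend on the level? The saddle point and the minima on both sides were optimised at B3LYP-D3(BJ)/def2-SVP, and every other level is a single point on those geometries. Unless something else is named, an energy here is an electronic energy at B3LYP-D3(BJ)/def2-SVP in the gas phase, and a barrier is counted from the reactant at its lowest located minimum.

So, how high? The calculation finds a barrier of 33.0 kcal/mol in electronic energy above the reactant at its lowest located minimum at B3LYP-D3(BJ)/def2-SVP in the gas phase. And what lies between the two sides? That answer is a reaction energy of 12.8 kcal/mol in electronic energy between the separate, relaxed molecules of the two sides at B3LYP-D3(BJ)/def2-SVP in the gas phase.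

Can either figure be trusted beyond its own level? Two further levels put that to the test, beginning with B3LYP/6-31G(d). For the saddle point, this single point yields a barrier of 33.5 kcal/mol in electronic energy above the reactant at its lowest located minimum at B3LYP/6-31G(d)//B3LYP-D3(BJ)/def2-SVP in the gas phase. Going from B3LYP-D3(BJ)/def2-SVP to B3LYP/6-31G(d)//B3LYP-D3(BJ)/def2-SVP, in electronic energy in the gas phase, moves the barrier, counted from the reactant at its lowest located minimum, by 0.5 kcal/mol, which counts as about the same. The two sides then stand at a reaction energy of 5.2 kcal/mol in electronic energy between the separate, relaxed molecules of the two sides at B3LYP/6-31G(d)//B3LYP-D3(BJ)/def2-SVP in the gas phase.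

The same questions go to M06-2X/6-31G(d). Its answer for the saddle point is a barrier of 37.7 kcal/mol in electronic energy above the reactant at its lowest located minimum at M06-2X/6-31G(d)//B3LYP-D3(BJ)/def2-SVP in the gas phase. Going from B3LYP-D3(BJ)/def2-SVP to M06-2X/6-31G(d)//B3LYP-D3(BJ)/def2-SVP, in electronic energy in the gas phase, raises the barrier, counted from the reactant at its lowest located minimum, by 4.7 kcal/mol. What remains to check is the energy between the two sides, and here it is a reaction energy of 16.5 kcal/mol in electronic energy between the separate, relaxed molecules of the two sides at M06-2X/6-31G(d)//B3LYP-D3(BJ)/def2-SVP in the gas phase.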